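`C[C:4]1(N)[CH2:9]C[CH:1]1[OH:2]`

Four bonds change in this rearrangement: C1-C9 forms, C4-O2 forms, C4-C9 breaks and C1-O2 breaks. The reactant `C[C:4]1(N)[CH2:9]C[CH:1]1[OH:2]` is a cyclobutane. In it C4 bears a methyl group and an amino group, and its ring neighbour C1 bears the hydroxyl group through O2. C9 is the ring methylene on the other side of C4, and one further methylene links C9 to C1. In the product `C[C:4](N)([OH:2])[CH:1]1C[CH2:9]1` the hydroxyl oxygen stands on C4, which has left the ring, while C1, C9 and the unlabelled methylene make up a cyclopropane attached to C4. The drawn structures describe an exchange between two neighbouring carbon atoms: O2 passes from C1 to C4, and C9 passes from C4 to C1. The bond between C1 and C4 is kept throughout. The reacting atoms C1, O2, C4 and C9 form a ring of four atoms at the transition state.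

The structures leave several things open. Where on the path does the transition state lie? Do the four bonds change as one event, or one after the other? How high is the barrier of such a double shift?

Two conventions are needed to follow the path. For the bonding, the charges are IAO charges and the bond orders are of Wiberg's kind, in the IAO basis. For the energies, unless something else is named, an energy here is an electronic energy at B3LYP-D3(BJ)/def2-SVP in the gas phase, and a barrier is counted from the minimum at the reactant end of the path.

The place to look at is the top of the profile, where each of the four bonds can be read by its length and its bond order. There, 51% into the stretch of the path in which the bonds change, the electronic energy at B3LYP-D3(BJ)/def2-SVP in the gas phase stands at 81.3 kcal/mol above the minimum at the reactant end of the path; C1-C9 is 2.00 Å long (bond order 0.38), C4-O2 is 2.27 Å long (0.16), C4-C9 is 2.56 Å long (0.19), C1-O2 is 1.90 Å long (0.38). On the location of the saddle point, the transition state comes at 51% of the stretch of the path in which the bonds change, and judged by how far the bond changes have come, the transition state is central. Does any intermediate interrupt the exchange? In the calculation, the path has a single stage.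

Which of the bonds move at which part of this stretch? For the carbon shift, along the path C4-C9 changes before C1-C9. For the oxygen shift, along the path C4-O2 lags behind C1-O2. Across the two shifts, along the path C4-C9 changes before C4-O2. Where on the path do the two breaking bonds have their midpoints? The calculation finds that C4-C9 reaches half of its change at 35% of the stretch of the path in which the bonds change, and C1-O2 reaches half of its change at 45% of that stretch. Where do the midpoints of the two new bonds stand? For these, C1-C9 reaches half of its change at 56% of that stretch, and C4-O2 reaches half of its change at 73% of that stretch.

The height of the profile comes next. The path itself shows a barrier of 81.3 kcal/mol in electronic energy above the minimum at the reactant end of the path at B3LYP-D3(BJ)/def2-SVP in the gas phase. A single-point energy on the same geometries yields a barrier of 85.1 kcal/mol in electronic energy above the minimum at the reactant end of the path at ωB97M-V/def2-TZVP//B3LYP-D3(BJ)/def2-SVP in the gas phase.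

What remains is the product end of the stretch, where the new cyclopropane bond and the new bond from C4 to oxygen are the things to inspect. In the computed path, 98% into the stretch of the path in which the bonds change, the electronic energy at B3LYP-D3(BJ)/def2-SVP in the gas phase stands at 26.5 kcal/mol above the minimum at the reactant end of the path; C1-C9 is 1.50 Å long (bond order 0.97), C4-O2 is 1.75 Å long (0.73), C4-C9 is 2.64 Å long (0.01), C1-O2 is 2.32 Å long (0.02).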